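Notes to self on this one: in `C=C/[CH:9]=[N+:5](/C)[O-:6].N#C[C:2]#[C:8]C#N>>C=C[C@@H:9]1[N:5](C)[O:6][C:8](C#N)=[C:2]1C#N`, C9 carries a vinyl group and one hydrogen and is doubly bonded to N5, N5 carries a methyl group and O6, and C2 and C8 each carry one cyano group. Formal charges on the left partner: plus on N5, minus on O6. The right partner has none.

So the left partner is a nitrone, a row of three heavy atoms, C9, N5 and O6, and the ends of that row are C9 and O6. The right partner is an alkyne with one cyano group on each end. Nothing as drawn tells C2 from C8, so only one regioisomer exists here, and the labels just record which alkyne carbon meets which end of the row.

Now read the product against that. C9 is joined to C2 and O6 is joined to C8, so C9-C2 forms and O6-C8 forms, and a five-membered ring closes through C9, N5, O6, C8 and C2. Two new sigma bonds, then. C9-N5 drops to a single bond and C2-C8 drops to a double bond, the one double bond in the ring. The formal charges are gone: N5 and O6 are both neutral in the product. N5 keeps its methyl group, and C2 and C8 keep their cyano groups, now on the ring double bond. C9 keeps the vinyl group and its hydrogen and becomes a stereocentre. The vinyl double bond and the cyano triple bonds stay as drawn.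

All of this belongs to the same step. At the saddle point the reacting atoms form a ring of five atoms. How high is the pass to that ring?

Energies are electronic, at B3LYP-D3(BJ)/def2-SVP; the barrier is counted from the complex of the two partners; each number in a solvent rests on single points at the gas-phase geometries and is set against the gas phase; 0.5 kcal/mol or less counts as about the same.

For this ring closure the calculation gives a barrier of 12.0 kcal/mol in the gas phase.

In the conductor-like model acetonitrile lowers the barrier by 1.7 kcal/mol and toluene lowers it by 0.9 kcal/mol.

In SMD acetonitrile lowers the barrier by 2.2 kcal/mol and toluene lowers it by 1.0 kcal/mol.

The conductor-like model and SMD lie within 0.5 kcal/mol of each other in the barrier, for each solvent.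

As drawn, O6 ends up bonded to both N5 and C8.

The charges are IAO charges.

The labelled atoms are C9, N5 and O6 of the nitrone and C2 and C8 of the alkyne: C9-C2 and O6-C8 form, C9-N5 drops to a single bond, and C2-C8 drops to a double bond.

The labelled atoms bear 0.20 e less charge, whatever its sign, at the transition state than at the reactant end of the path.

Take 100 steps computed alike whose labelled atoms bear over 0.10 e less charge, signs aside, at the transition state: acetonitrile in the conductor-like model lowers the barrier in 31 of them, leaves it about the same in 35 and raises it in 34; this step is among the 31 with the lower barrier; in SMD acetonitrile lowers this step's barrier.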